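What does trading the methoxymethyl group for an acetoxymethyl group do to the barrier of this rearrangement? The two azides to compare are the acetoxymethyl member `CC(=O)OC[C:2]1([C:7](=O)[N:5]=[N+:9]=[N-:4])CC1` and the methoxymethyl member `COC[C:2]1([C:7](=O)[N:5]=[N+:9]=[N-:4])CC1`. Each has a three-membered carbon ring with two groups on one ring carbon. That carbon is C2. One group on it is the varied one, and the other is the carbonyl carbon C7, which carries the azide chain N5, N9, N4.

The step, drawn for the acetoxymethyl member, is `CC(=O)OC[C:2]1([C:7](=O)[N:5]=[N+:9]=[N-:4])CC1>>CC(=O)OC[C:2]1([N:5]=[C:7]=O)CC1.[N:9]#[N:4]`. C2-N5 forms, C2-C7 breaks and N5-N9 breaks. C7-N5 rises to a double bond, N9-N4 rises to a triple bond, and N9 and N4 leave as a nitrogen molecule. The varied group therefore stands directly on a reacting atom: C2 gains one bond and loses another. The members differ at the outer end of that group, where the oxygen on the methylene carries an acetyl or a methyl.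

Open questions: how high is each barrier, which bond has moved furthest at each transition state, and where does each step end?

Energies come in here. Unless something else is named, an energy here is an electronic energy at ωB97M-V/def2-TZVP on geometries from B3LYP-D3(BJ)/def2-SVP in the gas phase, and a barrier is counted from the reactant at its lowest located minimum. For the rearrangement itself, from the methoxymethyl member to the acetoxymethyl member the barrier in electronic energy above the reactant at its lowest located minimum at ωB97M-V/def2-TZVP//B3LYP-D3(BJ)/def2-SVP in the gas phase goes down by 1.1 kcal/mol, from 32.3 kcal/mol to 31.2 kcal/mol.

Now each transition state. The charges are IAO charges and the bond orders are of Wiberg's kind, in the IAO basis, at B3LYP-D3(BJ)/def2-SVP. Two of the changing bonds meet at C2, the site of the variation: C2-N5 and C2-C7. Then comes N5-N9, the bond to the leaving nitrogen. In the acetoxymethyl member, how do these stand? N5-N9 is further along than C2-N5 at the transition state of the acetoxymethyl member, and N5-N9 is further along than C2-C7 at the transition state of the acetoxymethyl member. Turning to the methoxymethyl member, at the transition state of the methoxymethyl member, N5-N9 is further along than C2-N5, and at the transition state of the methoxymethyl member, N5-N9 is further along than C2-C7.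

And side by side, bond by bond and atom by atom? The two members are about the same in the share of its change in bond order that C2-N5 has made, the share of its change in bond order that C2-C7 has made, the share of its change in bond order that N5-N9 has made, the charge on C2, the charge on C7, the charge on N5 and the charge on N9, all at the transition state. As for the place of the saddle point along the path, the transition state is early in both members.

Each step ends in an isocyanate and a nitrogen molecule. The reaction energy in electronic energy between the separate, relaxed molecules of the two sides at ωB97M-V/def2-TZVP//B3LYP-D3(BJ)/def2-SVP in the gas phase for the methoxymethyl member, -51.2 kcal/mol, and that for the acetoxymethyl member, -51.5 kcal/mol, are about the same.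

Back to the barriers once more: the barrier in electronic energy above the reactant at its lowest located minimum at B3LYP-D3(BJ)/def2-SVP in the gas phase for the methoxymethyl member, 41.2 kcal/mol, is higher than that for the acetoxymethyl member, 38.7 kcal/mol.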